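The bonds to make, as drawn in `CS(=O)(=O)[N:4]=[N+:2]=[N-:3].COCC[C:5]#[CH:7]>>COCC[c:5]1[n:3][n:2][n:4](S(C)(=O)=O)[cH:7]1`, are N4-C7 and N3-C5. Nothing has to break outright. I read the partners next. In `CS(=O)(=O)[N:4]=[N+:2]=[N-:3]` N4 carries the methylsulfonyl group, N2 stands in the middle of the nitrogen chain, and N3 is the terminal nitrogen. In `COCC[C:5]#[CH:7]` C5 carries the methoxyethyl chain and C7 carries a hydrogen. That chain and that hydrogen are what tell the two alkyne carbons apart. The product `COCC[c:5]1[cH:7][n:4](S(C)(=O)=O)[n:2][n:3]1` has a five-membered ring holding C5, C7, N4, N2 and N3.

That is one way to pair the ends. The same two molecules offer a second pairing, `CS(=O)(=O)[N:4]=[N+:2]=[N-:3].COCC[C:5]#[CH:7]>>COCC[c:5]1[n:4](S(C)(=O)=O)[n:2][n:3][cH:7]1`. Here the bonds to make are N4-C5 and N3-C7. Its product `COCC[c:5]1[cH:7][n:3][n:2][n:4]1S(C)(=O)=O` has the same five ring atoms, with the nitrogen that bears the methylsulfonyl group now next to the carbon that bears the chain. The four atoms in play are the same on both paths: N3, N4, C5 and C7. Only the pairing differs. On one path C5 meets N3, the bare end of the nitrogen chain. On the other C5 meets N4.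

I put the open points down as questions and take them in turn. How far have the new bonds come at each transition state? How high is each barrier? What differs at the reacting atoms when the two transition states stand side by side?

I need a yardstick for the bonds. The bond orders are of Wiberg's kind, in the IAO basis and the charges are IAO charges, at B3LYP-D3(BJ)/def2-SVP. I start with the substituted carbon at terminal nitrogen path. N4-C7 has covered 25% of the way to its product bond order at the transition state of the substituted carbon at terminal nitrogen path. Beside it, N3-C5 has covered 22% of the way to its product bond order. Do the two bonds keep pace there? N4-C7 and N3-C5 are about equally far along at the transition state of the substituted carbon at terminal nitrogen path. Now I turn to the substituted carbon at substituted nitrogen path. N4-C5 has covered 19% of the way to its product bond order at the transition state of the substituted carbon at substituted nitrogen path. Next to that, N3-C7 has covered 26% of the way to its product bond order. Where do the two saddle points stand on their paths? The transition state is early in both paths.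

Now the heights, and I state the terms once: the setting, unless another is named: electronic energy, ωB97M-V/def2-TZVP//B3LYP-D3(BJ)/def2-SVP, the gas phase, with a barrier measured from the separated molecules. I set the two paths side by side. In the calculation, from the substituted carbon at substituted nitrogen path to the substituted carbon at terminal nitrogen path the barrier in electronic energy above the separated molecules at ωB97M-V/def2-TZVP//B3LYP-D3(BJ)/def2-SVP in the gas phase goes up by 2.0 kcal/mol, from 19.1 kcal/mol to 21.1 kcal/mol. On those two barriers, the substituted carbon at substituted nitrogen path is favoured over the substituted carbon at terminal nitrogen path, of the paths computed. The geometry level has its own pair of values: the barrier in electronic energy above the separated molecules at B3LYP-D3(BJ)/def2-SVP in the gas phase on the substituted carbon at substituted nitrogen path, 9.8 kcal/mol, is lower than that on the substituted carbon at terminal nitrogen path, 13.8 kcal/mol. What about the products at the far end of each path? The reaction energy in electronic energy between the separate, relaxed molecules of the two sides at ωB97M-V/def2-TZVP//B3LYP-D3(BJ)/def2-SVP in the gas phase on the substituted carbon at substituted nitrogen path, -66.4 kcal/mol, and that on the substituted carbon at terminal nitrogen path, -66.3 kcal/mol, are about the same.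

Now I go back to the transition states, atom by atom. N3 is the end of the chain that carries no substituent, so I look at it next. The charge on N3 at the transition state of the substituted carbon at substituted nitrogen path, -0.11 e, and that at the transition state of the substituted carbon at terminal nitrogen path, -0.13 e, are about the same. Then the two carbons. The optimised structure has C5 with a charge of 0.03 e at the transition state of the substituted carbon at substituted nitrogen path and C7 with a charge of -0.23 e. Across the fork stand C5 with a charge of -0.04 e at the transition state of the substituted carbon at terminal nitrogen path and C7 with a charge of -0.19 e. That leaves the nitrogen with the methylsulfonyl group. The charge on N4 at the transition state of the substituted carbon at substituted nitrogen path, -0.48 e, is more negative than that at the transition state of the substituted carbon at terminal nitrogen path, -0.42 e. Does the charge on N4 at the transition state go along with the barrier here? In this pair the lower barrier in electronic energy above the separated molecules at ωB97M-V/def2-TZVP//B3LYP-D3(BJ)/def2-SVP in the gas phase goes with the more negative charge on N4 at the transition state.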